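`C[C:3](O)=[O:8].C/[CH:7]=[CH:2]\[NH2:1]`

Student: How much does the barrier of this step move when the same saddle point is evaluated with other functionals?

Tutor: Start with the ring of six atoms that the reacting centres form at the saddle point: N1, C2, C7, C3, O8 and H1. All the changes of bonding happen around it. The two molecules that meet are `C[C:3](O)=[O:8]`, which carries the carbonyl carbon C3 and its oxygen O8, and `C/[CH:7]=[CH:2]\[NH2:1]`, in which N1 holds H1 and is joined through C2 to C7. The product is `[H]/[N:1]=[CH:2]/[CH:7](C)[C:3](C)(O)[OH:8]`.

Read the drawn structures around the ring. C3-C7 forms, and that is the new link between the two carbon skeletons. O8-H1 forms while N1-H1 breaks, so the hydrogen passes from nitrogen to oxygen. C2-C7 drops to a single bond, N1-C2 rises to a double bond, and C3-O8 drops to a single bond. Three bonds are redrawn within the molecules, two are made and one is given up, all in the same step.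

What does it cost to reach that ring from the two free molecules? Before any energy, the convention: the level is B3LYP-D3(BJ)/def2-SVP in the gas phase and the energies are given in electronic energy, unless something else is named; a barrier is counted from the separated molecules. The saddle point and the minima on both sides were optimised there, and the calculation gives a barrier of 22.8 kcal/mol in electronic energy above the separated molecules at B3LYP-D3(BJ)/def2-SVP in the gas phase.

What is the number for the same functional when its dispersion term is left out? The calculation gives a barrier of 29.6 kcal/mol in electronic energy above the separated molecules at B3LYP/def2-SVP//B3LYP-D3(BJ)/def2-SVP in the gas phase. Put as a shift, at B3LYP-D3(BJ)/def2-SVP, in electronic energy, the D3(BJ) dispersion term lowers the barrier, counted from the separated molecules, by 6.8 kcal/mol.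

Now change the functional and the basis set, still as single points on those optimised structures. How high is the barrier then? For the next functional the calculation gives a barrier of 27.2 kcal/mol in electronic energy above the separated molecules at M06-2X/def2-TZVP//B3LYP-D3(BJ)/def2-SVP in the gas phase. Against the level of the geometries, going from B3LYP-D3(BJ)/def2-SVP to M06-2X/def2-TZVP//B3LYP-D3(BJ)/def2-SVP, in electronic energy in the gas phase, raises the barrier, counted from the separated molecules, by 4.4 kcal/mol.

One functional remains, with the same basis set as the one just used. Here the calculation gives a barrier of 28.1 kcal/mol in electronic energy above the separated molecules at ωB97M-V/def2-TZVP//B3LYP-D3(BJ)/def2-SVP in the gas phase. Against the level of the geometries, going from B3LYP-D3(BJ)/def2-SVP to ωB97M-V/def2-TZVP//B3LYP-D3(BJ)/def2-SVP, in electronic energy in the gas phase, raises the barrier, counted from the separated molecules, by 5.4 kcal/mol.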